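`Cl[C:6](=[CH2:9])/[CH:7]=[CH:8]/COC/[CH:3]=[CH:5]/Cl`

What does this open chain have to do to become two rings, and how high is the climb on the way?

Let us begin with the bonds and read them off the drawing. Two bonds have to be made, C9-C5 and C8-C3, in the step `Cl[C:6](=[CH2:9])/[CH:7]=[CH:8]/COC/[CH:3]=[CH:5]/Cl>>Cl[C:6]1=[CH:7][C@H:8]2COC[C@H:3]2[C@H:5](Cl)[CH2:9]1`. None is broken outright: every atom stays joined to the neighbours it had. C9-C6 drops to a single bond, C7-C8 drops to a single bond and C5-C3 drops to a single bond, and C6-C7 rises to a double bond.

Now walk along the chain. C9 is a methylene end, double-bonded to C6, and C6 carries one chlorine. C6 is joined to C7, and C7 is double-bonded to C8, so C9, C6, C7 and C8 make up a diene. From C8 a tether of a methylene group, an oxygen and another methylene group runs to C3. C3 is double-bonded to C5, and C5 carries the other chlorine.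

The step drawn here, read from left to right, is an intramolecular Diels-Alder reaction.

The drawn product has two rings: a six-membered ring of carbons and a five-membered ring that holds the oxygen. C6 keeps its chlorine and now stands in a double bond to C7, and C5 keeps its chlorine on a carbon with single bonds only.

To follow the reaction we need two conventions. Here the level is B3LYP-D3(BJ)/def2-SVP in the gas phase, energies are told in electronic energy and a barrier is measured from the minimum at the reactant end of the path, save where something else is named. By bond order is meant the Wiberg bond order in the IAO basis, by charge the IAO charge.

The two pairs of carbons to watch are C9 with C5 and C8 with C3. At 2% of the stretch of the path in which the bonds change, the electronic energy at B3LYP-D3(BJ)/def2-SVP in the gas phase is 10.8 kcal/mol above the minimum at the reactant end of the path, with C9-C5 at 2.70 Å (bond order 0.06), C8-C3 at 2.63 Å (0.05).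

Where along this stretch does the transition state lie? The transition state comes at 44% of the stretch of the path in which the bonds change.

And how high does it stand? The calculation gives a 21.3 kcal/mol barrier at B3LYP-D3(BJ)/def2-SVP in the gas phase, in electronic energy, above the minimum at the reactant end of the path. Beside it stands a 26.0 kcal/mol barrier at ωB97M-V/def2-TZVP//B3LYP-D3(BJ)/def2-SVP in the gas phase, in electronic energy, above the minimum at the reactant end of the path.

How far have the two forming bonds come at that point? At the transition state the two forming bonds stand, on average, at 35% of their change in bond order; under 40% counts as early and over 60% as late, so it is early; the per cent of the stretch measures something else, the place on the way.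

The path runs in one stage.

Now look once more at C9-C5 and C8-C3, on the other side of the transition state. At 97% of the stretch of the path in which the bonds change, the electronic energy at B3LYP-D3(BJ)/def2-SVP in the gas phase is 21.4 kcal/mol below the minimum at the reactant end of the path, with C9-C5 at 1.64 Å (bond order 0.95), C8-C3 at 1.75 Å (0.89). At 97% of that stretch the path is not yet at its end: the energy there lies 20.9 kcal/mol above the minimum at the product end of the path. Over the step as drawn, the calculation finds a reaction energy of -42.3 kcal/mol at B3LYP-D3(BJ)/def2-SVP in the gas phase, in electronic energy, between the minima at the two ends of the path.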